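Which bonds between labelled atoms have to be made and broken in `C[C:2]1(C)[CH:3]=[C:8](c2cccnc2)[CH:7]=[CH:6][S:9]1>>C[C:2](C)=[CH:3]/[C:8](c1cccnc1)=[CH:7]\[CH:6]=[S:9]`, and what are the molecules on its two sides? S9-C2 has to break, and no pair of atoms that stands apart on the left is joined on the right. The step drawn here, read from left to right, is a six-electron ring opening of a 2H-thiopyran, in which the bond from sulfur to the saturated ring carbon breaks, to an open-chain thiocarbonyl compound with a cis middle double bond. On the left stands a six-membered ring of five carbons and one sulfur, its atoms read round it as S9, C2, C3, C8, C7, C6. C2 carries two methyl groups and is bonded to S9 and C3, and double bonds join C3 to C8 and C7 to C6. C8 carries a pyridine ring, bound through a carbon that is separated from the ring nitrogen by one further carbon; C3, C7 and C6 each carry one hydrogen. On the right stands an open chain running from C2 to S9, with the sulfur at one end, bonded to C6 alone. C2-C3 rises to a double bond at the other end of the chain. C3-C8 drops to a single bond. C8-C7 rises to a double bond. C7-C6 drops to a single bond. S9-C6 rises to a double bond, and this is the thiocarbonyl group of the product. By reaction energy is meant the difference between the reactant and the product, each at its lowest located minimum; the comparison is of electronic energies in the gas phase; the two levels differ in how the energy is computed, not in the structures: the geometries are those of B3LYP-D3(BJ)/def2-SVP. At M06-2X/def2-TZVP this step's reaction energy is 16.1 kcal/mol; at ωB97M-V/def2-TZVP it is 17.7 kcal/mol, a shift of +1.6 kcal/mol. In this class, with 290 steps counted, the shift has a median of +1.4 kcal/mol, eight of ten from +0.8 kcal/mol to +1.7 kcal/mol; among those counted, this step lies inside that span. For a further step in this class, its reaction energy at M06-2X/def2-TZVP plus 1.4 kcal/mol stands for the one at ωB97M-V/def2-TZVP, give or take 0.6 kcal/mol, as far as that span reaches from the median; it is the shift's spread that the margin measures: how near either level comes to the true value is another matter. Worked on this step, 16.1 kcal/mol plus 1.4 kcal/mol makes 17.5 kcal/mol, where ωB97M-V/def2-TZVP gives 17.7 kcal/mol; the difference, 0.2 kcal/mol, is inside the margin.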